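`C[C:5](C)=[S+:7][O-:2].C[C:9]#[C:4]c1ccc(F)cc1`

What happens in the ring of five reacting atoms when the 4-fluorophenyl group on C4 is exchanged for a trifluoromethyl group?

Let us walk around that ring first. It holds C5, S7 and O2 of `CC(C)=[S+][O-]`, then C4 and C9 of the triple bond in `CC#Cc1ccc(F)cc1`. The whole step is written `C[C:5](C)=[S+:7][O-:2].C[C:9]#[C:4]c1ccc(F)cc1>>C[C:5]1(C)[S:7][O:2][C:4](c2ccc(F)cc2)=[C:9]1C`. Two bonds form, C5-C9 and O2-C4, and the ring closes. C9-C4 drops to a double bond, and C5-S7 drops to a single bond.

Now for the one difference. The varied group stands directly on C4, an atom that gains a bond, O2-C4. The methyl group on C9 and the whole sulfur partner stay as they are, and the other member carries its trifluoromethyl group in `CC#CC(F)(F)F`. Three questions are open. How high is the barrier with each group? What does each transition state look like? Where does each step end?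

Begin with the barrier. Energies are given in electronic energy at ωB97M-V/def2-TZVP//B3LYP-D3(BJ)/def2-SVP in the gas phase, unless something else is named, and a barrier is counted from the complex of the two partners. For this pair, from the trifluoromethyl member to the 4-fluorophenyl member the barrier in electronic energy above the complex of the two partners at ωB97M-V/def2-TZVP//B3LYP-D3(BJ)/def2-SVP in the gas phase goes up by 4.7 kcal/mol, from 27.7 kcal/mol to 32.4 kcal/mol.

Next come the transition states, one bond at a time. By bond order is meant the Wiberg bond order in the IAO basis, at B3LYP-D3(BJ)/def2-SVP. The group sits on C4. The bond to ask about next is O2-C4. At the saddle point, the share of its change in bond order that O2-C4 has made at the transition state of the 4-fluorophenyl member, 25%, is smaller than that at the transition state of the trifluoromethyl member, 31%. Across the ring stands the other new bond, and there the share of its change in bond order that C5-C9 has made at the transition state of the trifluoromethyl member, 30%, is smaller than that at the transition state of the 4-fluorophenyl member, 36%. What of the two forming bonds on average? The mean share of their change in bond order that the two forming bonds have made at the transition state of the trifluoromethyl member, 31%, and that at the transition state of the 4-fluorophenyl member, 30%, are about the same. Where on the path does the saddle point lie? The transition state is early in both members. And how evenly do the two bonds change? The synchronicity at the transition state of the trifluoromethyl member, 0.98, is larger than that at the transition state of the 4-fluorophenyl member, 0.82.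

Now the end of the path. The reaction energy in electronic energy between the minima at the two ends of the path at ωB97M-V/def2-TZVP//B3LYP-D3(BJ)/def2-SVP in the gas phase for the 4-fluorophenyl member, -38.6 kcal/mol, is higher than that for the trifluoromethyl member, -42.8 kcal/mol.

The method used for the geometries offers its own view of the climb. It arrives at a barrier of 25.4 kcal/mol in electronic energy above the complex of the two partners at B3LYP-D3(BJ)/def2-SVP in the gas phase for the 4-fluorophenyl member. Beside that stands a barrier of 20.7 kcal/mol in electronic energy above the complex of the two partners at B3LYP-D3(BJ)/def2-SVP in the gas phase for the trifluoromethyl member.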